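Trust nothing yet except the drawing: `CC(=O)[C:2]#[N+:1][S-:3].CS(=O)(=O)[C:6]#[N:7]>>CC(=O)[c:2]1[n:1][s:3][c:6](S(C)(=O)=O)[n:7]1`. One molecule, `CC(=O)[C:2]#[N+:1][S-:3]`, has an acetyl group on C2. C2 is triply bonded to N1, N1 is bonded to S3, and the formal charges stand as plus on N1 and minus on S3. The other molecule, `CS(=O)(=O)[C:6]#[N:7]`, has a methylsulfonyl group on C6, and C6 is triply bonded to N7. C2 carries its group through a carbonyl carbon, C6 through a sulfur atom, and the terminal atoms S3 and N7 carry no further group. The drawn product, `CC(=O)[c:2]1[n:1][s:3][c:6](S(C)(=O)=O)[n:7]1`, has a five-membered ring. Its ring atoms run C2, N1, S3, C6, N7 and back to C2; the acetyl group stays on C2 and the methylsulfonyl group on C6. Two bonds form, C2-N7 and S3-C6, and each joins one molecule to the other. The step drawn here, read from left to right, is a 1,3-dipolar cycloaddition of a nitrile sulfide to a cyano group.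

Open so far are the height of the barrier, the place of the transition state and the energy of the step. Throughout, the level is B3LYP-D3(BJ)/def2-SVP in the gas phase, the energies are given in electronic energy and a barrier is counted from the complex of the two partners, unless something else is named. Also, bond orders are Wiberg bond orders in the IAO basis.

What separates C2 from N7, and S3 from C6, at a point near the start of the stretch? 2% into the stretch of the path in which the bonds change, the electronic energy at B3LYP-D3(BJ)/def2-SVP in the gas phase stands at 2.1 kcal/mol above the complex of the two partners; C2-N7 is 2.69 Å long (bond order 0.05), S3-C6 is 2.72 Å long (0.13). C2 and N7 are the atoms to keep watching, along with S3 and C6.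

And the transition state: where does it lie? The transition state is reached at 34% of the stretch of the path in which the bonds change. How high does it stand? The calculation finds a 3.9 kcal/mol barrier above the complex of the two partners, in electronic energy at B3LYP-D3(BJ)/def2-SVP in the gas phase. Beside that stands a 5.6 kcal/mol barrier above the complex of the two partners, in electronic energy at ωB97M-V/def2-TZVP//B3LYP-D3(BJ)/def2-SVP in the gas phase. How far have C2-N7 and S3-C6 come there, in bond order? At the transition state the two forming bonds stand, on average, at 18% of their change in bond order; under 40% counts as early and over 60% as late, so it is early; the per cent of the stretch measures something else, the place on the way. The path runs in one stage.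

A sceptic still wants the bonds themselves: how long are C2-N7 and S3-C6 at a point near the close of the stretch? 97% into the stretch of the path in which the bonds change, the electronic energy at B3LYP-D3(BJ)/def2-SVP in the gas phase stands at 41.3 kcal/mol below the complex of the two partners; C2-N7 is 1.44 Å long (bond order 1.16), S3-C6 is 1.84 Å long (1.09). At 97% of that stretch the path is not yet at its end: the energy there lies 10.8 kcal/mol above the minimum at the product end of the path. Computed for the step is a reaction energy that comes to -52.1 kcal/mol between the minima at the two ends of the path, in electronic energy at B3LYP-D3(BJ)/def2-SVP in the gas phase. This step's reaction energy is better taken from ωB97M-V/def2-TZVP, which on the same geometries gives -61.2 kcal/mol.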